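`C[CH:5]([C:7](O)=[O:9])[NH:2]N.[OH2:1]`

Notes to self on the water plus hydrazino acid step. Bonds to be made: C7-N2, O9-H1 and C5-O1 are the three new bonds. Bonds to be given up: O1-H1 and C5-N2 are lost. The whole thing as drawn is `C[CH:5]([C:7](O)=[O:9])[NH:2]N.[OH2:1]>>C[CH:5]([OH:1])[C:7](O)([OH:9])[NH:2]N`.

Reading the reactant `C[CH:5]([C:7](O)=[O:9])[NH:2]N`: C5 carries a methyl group, the hydrazine nitrogen N2 and the acid carbon C7. C7 has its hydroxyl group and the doubly bonded O9. Water, `[OH2:1]`, brings O1 and H1. In the product `C[CH:5]([OH:1])[C:7](O)([OH:9])[NH:2]N` the nitrogen N2 stands on C7, O1 stands on C5, and the former H1 stands on O9. The nitrogen moves from one carbon to its neighbour while water is split across C5 and O9. The reacting atoms form a ring of six atoms at the transition state.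

Questions to carry along. Do these five bonds change as one event or in a sequence? Which changes open the sequence, the ones at nitrogen or the ones at H1? Where on the path is the top, and how high is it?

Conventions, so that I do not mix things up when rereading: by bond order is meant the Wiberg bond order in the IAO basis, by charge the IAO charge. Also, what follows is electronic energy at B3LYP-D3(BJ)/def2-SVP in the gas phase wherever nothing else is named, with each barrier counted from the complex of the two partners.

Walk from the reactant end. Look at N2, which has to let go of C5 and take hold of C7, and check where water stands relative to C5 and O9. In the calculation, at 24% of the stretch of the path in which the bonds change the electronic energy at B3LYP-D3(BJ)/def2-SVP in the gas phase is 42.1 kcal/mol above the complex of the two partners, with C7-N2 at 1.66 Å (bond order 0.53), O9-H1 at 1.80 Å (0.09), C5-O1 at 2.55 Å (0.02), O1-H1 at 0.98 Å (0.79), C5-N2 at 1.65 Å (0.78).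

Next thing to ask is the sequence, nitrogen against proton. For the new bond at the acid carbon, along the path O9-H1 lags behind C7-N2. For the bond that C5 gives up, along the path C5-O1 lags behind C5-N2. The two bonds to H1 are a pair of their own: along the path O9-H1 and O1-H1 change together.

Where is the top? The computed path says that the transition state comes at 58% of the stretch of the path in which the bonds change, and judged by how far the bond changes have come, the transition state is central. As for intermediates along the way, the path runs in one stage.

How high? The climb comes out as a barrier of 58.2 kcal/mol in electronic energy above the complex of the two partners at B3LYP-D3(BJ)/def2-SVP in the gas phase. A single point on the same geometry yields a barrier of 60.4 kcal/mol in electronic energy above the complex of the two partners at ωB97M-V/def2-TZVP//B3LYP-D3(BJ)/def2-SVP in the gas phase.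

Finally the product end. Look at H1, at O1 on C5, and at the distance from N2 to the carbon it came from: at 99% of the stretch of the path in which the bonds change the electronic energy at B3LYP-D3(BJ)/def2-SVP in the gas phase is 15.0 kcal/mol above the complex of the two partners, with C7-N2 at 1.47 Å (bond order 0.96), O9-H1 at 0.99 Å (0.75), C5-O1 at 1.51 Å (0.91), O1-H1 at 1.68 Å (0.12), C5-N2 at 2.42 Å (0.03).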